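Bonds to make and change in `[CH:6]#[N+:9][CH2-:3].CC/[CH:8]=[CH:2]/[N+](=O)[O-]>>CC[C@H:8]1[CH:6]=[N:9][CH2:3][C@@H:2]1[N+](=O)[O-]`: C6-C8 and C3-C2 are the new bonds, and C8-C2 drops to a single bond. As drawn, from left to right, this step is a 1,3-dipolar cycloaddition of a nitrile ylide to an alkene.

The ylide `[CH:6]#[N+:9][CH2-:3]` is a chain of three heavy atoms. C6 is its terminal carbon: it bears one hydrogen and is joined to N9 by a triple bond. N9 sits in the middle, carries the formal plus charge and has two neighbours, C6 and C3. C3 is the methylene end and carries the formal minus charge. The alkene `CC/[CH:8]=[CH:2]/[N+](=O)[O-]` has its double bond between C8 and C2, and each of these two carbons bears one hydrogen. C8 also bears an ethyl group, C2 a nitro group, and the two groups are drawn trans across the double bond. Reading the labels, each end of the chain pairs with one alkene carbon: terminal C6 with the ethyl-bearing C8, and methylene C3 with the nitro-bearing C2. The opposite pairing, C6 with C2 and C3 with C8, is a different product and is not the one drawn here. No bond is lost outright in this step.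

What is new in `CC[C@H:8]1[CH:6]=[N:9][CH2:3][C@@H:2]1[N+](=O)[O-]` is a five-membered ring of C6, N9, C3, C2 and C8. C6 and N9 are now joined by a double bond, N9 and C3 carry no formal charge, and C8 and C2 are drawn as stereocentres, with the ethyl group on C8 and the nitro group on C2.

On geometries from B3LYP-D3(BJ)/def2-SVP throughout: electronic energies in the gas phase, with barriers from the complex of the two partners. A complex of the two molecules lies 6.7 kcal/mol below them at B3LYP-D3(BJ)/def2-SVP, and the saddle point 2.3 kcal/mol below them: counted from the separated molecules the barrier would be negative, so the barriers here count from the complex. One caution: in a basis of this size each partner borrows the other's basis functions once the two are close, which lowers the complex and the transition state by a few kcal/mol against the separated molecules (basis-set superposition).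

From B3LYP-D3(BJ)/def2-SVP to ωB97M-V/def2-TZVP this step's barrier goes from 4.4 kcal/mol to 6.1 kcal/mol: by +1.7 kcal/mol. Its class, 193 steps computed alike, has a median of +1.3 kcal/mol for that change, with eight of ten from +0.5 kcal/mol to +1.9 kcal/mol: this step lies inside that span. Add the class's median to a barrier at B3LYP-D3(BJ)/def2-SVP: in eight of ten or more of these steps the sum lay within 0.8 kcal/mol of the barrier at ωB97M-V/def2-TZVP; on a next step of the class allow for as much. This step's own sum, 5.7 kcal/mol, misses its barrier at ωB97M-V/def2-TZVP by 0.4 kcal/mol: within the allowance; with nothing added the two barriers lie 1.7 kcal/mol apart; this step is one of the 193 steps counted.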